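The bonds to be made and broken can be read off the drawn reaction, `C=C/[CH:9]=[N+:7](/C)[O-:3].C[C:4](C)=[N:1]C(F)(F)F>>C=C[C@H:9]1[N:7](C)[O:3][N:1](C(F)(F)F)[C:4]1(C)C`. C9-C4 forms, O3-N1 forms, and these two new bonds close a five-membered ring through C9, N7, O3, N1 and C4. C9-N7 drops to a single bond, and C4-N1 drops to a single bond. The product carries the trifluoromethyl group on N1, two methyl groups on C4 and the vinyl group on C9.

As drawn, from left to right, this step is a 1,3-dipolar cycloaddition of a nitrone to an imine. This way round is one of two ways in which these two partners could add; calculation alone does not settle which way such partners take in an experiment.

The transition state in question is exo, and its reacting atoms form a ring of five atoms. How high does it stand? And when a review quotes "the barrier" of this one saddle point, which quantity is meant, and how far apart do the possible numbers lie?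

A common reference comes first: unless something else is named, barriers are counted from the separated molecules and given in electronic energy, in the gas phase, at ωB97M-V/def2-TZVP//B3LYP-D3(BJ)/def2-SVP. In the calculation, this saddle point carries a barrier of 29.6 kcal/mol in electronic energy above the separated molecules at ωB97M-V/def2-TZVP//B3LYP-D3(BJ)/def2-SVP in the gas phase. That bare electronic energy is the bottom rung of a ladder of kinds of energy.

Vibrations enter at the next rung, which carries a barrier of 31.4 kcal/mol in electronic energy with zero-point energy above the separated molecules at ωB97M-V/def2-TZVP//B3LYP-D3(BJ)/def2-SVP in the gas phase. Going from electronic energy to electronic energy with zero-point energy at B3LYP-D3(BJ)/def2-SVP in the gas phase raises the barrier, counted from the separated molecules, by 1.8 kcal/mol. Enthalpy is the following rung, with a barrier of 30.4 kcal/mol in enthalpy above the separated molecules at ωB97M-V/def2-TZVP//B3LYP-D3(BJ)/def2-SVP in the gas phase. Going from electronic energy to enthalpy at B3LYP-D3(BJ)/def2-SVP in the gas phase moves the barrier, counted from the separated molecules, by 0.8 kcal/mol: the two values count as about the same.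

The next rung is the one that transition-state theory ties to a rate constant: the thermodynamic potential at constant temperature and pressure, taken as the difference between the transition state and the reactants in a chosen standard state. Its harmonic form comes out as a barrier of 46.2 kcal/mol in free energy (harmonic, 1 atm) above the separated molecules at ωB97M-V/def2-TZVP//B3LYP-D3(BJ)/def2-SVP in the gas phase. Going from electronic energy to free energy (harmonic, 1 atm) at B3LYP-D3(BJ)/def2-SVP in the gas phase raises the barrier, counted from the separated molecules, by 16.6 kcal/mol.

The low modes are the next thing to vary: treated after Grimme, they give a barrier of 46.4 kcal/mol in free energy (low modes after Grimme, 1 atm) above the separated molecules at ωB97M-V/def2-TZVP//B3LYP-D3(BJ)/def2-SVP in the gas phase. The standard state remains as the last choice. Harmonic modes with the other standard state give a barrier of 44.3 kcal/mol in free energy (harmonic, 1 M) above the separated molecules at ωB97M-V/def2-TZVP//B3LYP-D3(BJ)/def2-SVP in the gas phase. The low modes after Grimme, with that same standard state, give a barrier of 44.5 kcal/mol in free energy (low modes after Grimme, 1 M) above the separated molecules at ωB97M-V/def2-TZVP//B3LYP-D3(BJ)/def2-SVP in the gas phase. Going from electronic energy to free energy (low modes after Grimme, 1 M) at B3LYP-D3(BJ)/def2-SVP in the gas phase raises the barrier, counted from the separated molecules, by 14.9 kcal/mol.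

Where does the step lead? The path has a reaction energy that comes to 28.8 kcal/mol in electronic energy between the minima at the two ends of the path at B3LYP-D3(BJ)/def2-SVP in the gas phase. The step has a reaction energy that comes to 20.0 kcal/mol in electronic energy between the minima at the two ends of the path at ωB97M-V/def2-TZVP//B3LYP-D3(BJ)/def2-SVP in the gas phase.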